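At the reactant end of the path two molecules lie side by side, with every bond still as drawn. One is the ylide `C/[N+:4]([CH2-:6])=[CH:2]/C#N`, in which the positively charged N4 carries a methyl group and is joined on one side to the anionic methylene C6 and on the other, by a double bond, to C2, the carbon that bears the cyano group. The other is the allyl methyl ether `COC[CH:1]=[CH2:3]`, whose alkene runs from the terminal methylene C3 to C1, the carbon that holds the methoxymethyl group. The product `COC[C@H:1]1[CH2:6][N:4](C)[C@H:2](C#N)[CH2:3]1` is a five-membered ring made of one nitrogen and four carbons. Reading it against the reactants shows what has to happen. C2-C3 forms and C6-C1 forms, and C3-C1 and N4-C2 each drop to a single bond. The computed transition state has the endo shape.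

Three questions are open for this case. Where do the two pairs of carbon atoms stand at successive points of the path, and what is the energy there? Where along the path does the transition state lie? How high is the barrier?

Two conventions are needed for what comes next. On the side of the electronic structure, the bond orders are of Wiberg's kind, in the IAO basis and the charges are IAO charges. On the side of the energies, what follows is electronic energy at B3LYP-D3(BJ)/def2-SVP in the gas phase wherever nothing else is named, with each barrier counted from the complex of the two partners.

The place to look at the start is the pair of gaps between the ylide ends and the alkene carbons, C2 facing C3 and C6 facing C1. In the calculation, at 24% of the stretch of the path in which the bonds change the electronic energy at B3LYP-D3(BJ)/def2-SVP in the gas phase is 5.8 kcal/mol above the complex of the two partners, with C2-C3 at 2.59 Å (bond order 0.16), C6-C1 at 2.47 Å (0.19).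

The next matter is the location of the saddle point within the same stretch. Along the computed path, the transition state comes at 37% of the stretch of the path in which the bonds change. As to its character, judged by how far the bond changes have come, the transition state is early. On the form of the profile, the path has a single stage.

Each of the two new bonds can also be given its own mark of progress. For the bond at the cyano-bearing carbon, C2-C3 reaches half of its change at 56% of the stretch of the path in which the bonds change. For the bond at the methylene end of the ylide, C6-C1 reaches half of its change at 49% of that stretch. These two marks are all that the calculation offers on the relative timing of the bonds, and this discussion adds nothing to them.

Beyond the saddle point the same two contacts remain the thing to watch, now with the energy on the product side of the crest. Here at 73% of the stretch of the path in which the bonds change the electronic energy at B3LYP-D3(BJ)/def2-SVP in the gas phase is 11.5 kcal/mol below the complex of the two partners, with C2-C3 at 2.08 Å (bond order 0.69), C6-C1 at 1.86 Å (0.80).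

There remains the height of the crest itself. The path's own profile yields a 6.8 kcal/mol barrier in electronic energy above the complex of the two partners at B3LYP-D3(BJ)/def2-SVP in the gas phase. A single-point evaluation on the same geometries returns an 8.4 kcal/mol barrier in electronic energy above the complex of the two partners at ωB97M-V/def2-TZVP//B3LYP-D3(BJ)/def2-SVP in the gas phase.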